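`C1CC([c:6]2[n:3][n:11][cH:5][n:10][n:4]2)C1.[CH:8]#[CH:1]`

Look for the bonds to be made in this reaction, C5-C8 and C6-C1: `C1CC([c:6]2[n:3][n:11][cH:5][n:10][n:4]2)C1.[CH:8]#[CH:1]>>C1CC([C@:6]23[N:3]=[N:11][C@H:5]([N:10]=[N:4]2)[CH:8]=[CH:1]3)C1`. The step drawn here, read from left to right, is a Diels-Alder reaction of an azine with an alkyne. And which bond has to break? None does; every other change you see is a change of bond order. What are the two molecules? The azine is a six-membered ring of four nitrogens and two carbons, running C6, N3, N11, C5, N10, N4 and back to C6. C5 bears a hydrogen, and C6 bears a cyclobutyl group. The alkyne is acetylene, with one hydrogen on each of C8 and C1. What happens to the bonds already there? C8-C1 drops to a double bond. C5-N10, C5-N11, N4-C6 and N3-C6 each drop to a single bond, and N10-N4 and N11-N3 each rise to a double bond. What is new in the product? It is bicyclic: three bridges of two atoms each now link C5 and C6. C5 now bears its hydrogen, two nitrogens and C8; C6 bears its cyclobutyl group, two nitrogens and C1. Electronic energies in the gas phase, barriers from the separated molecules; both levels on geometries from B3LYP-D3(BJ)/def2-SVP. Between B3LYP-D3(BJ)/def2-SVP and B3LYP-D3(BJ)/def2-TZVP this step's barrier moves by +2.5 kcal/mol: from 13.6 kcal/mol to 16.1 kcal/mol. In its class 182 steps are computed alike, median move +3.0 kcal/mol; eight of ten are found in the span from +2.5 kcal/mol to +4.0 kcal/mol: this step lies at the lower edge of that span. The B3LYP-D3(BJ)/def2-TZVP barrier of a next step computed alike is estimated from its B3LYP-D3(BJ)/def2-SVP barrier by adding the class's median, and 1.0 kcal/mol is the allowance: among the steps counted the allowance covered eight of ten or more. Left as they are, this step's two barriers are 2.5 kcal/mol apart; counting the median in, the sum is 16.6 kcal/mol, the distance 0.5 kcal/mol: within the allowance. This step does not belong to the 182 steps counted.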